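What can be read off the drawings before any number is asked for? The parent reaction is `C[n:3]1cc[cH:2][cH:8]1>>C[N:3]1[CH+]C=[C-:2][CH2:8]1`, and its partner in this pair is `C[n:3]1cc[cH:2][c:8]1N>>C[N:3]1[CH+]C=[C-:2][C@H:8]1N`. In each a hydrogen, H2, leaves C2 and lands on the neighbouring ring carbon C8. C2-H2 breaks, C8-H2 forms, and the three atoms make a three-membered ring at the transition state. The drawn product carries a negative carbon at C2 and a positive carbon beside N3. The one change sits on C8 itself, the atom that receives H2: a hydrogen in `Cn1cccc1`, an amino group in `Cn1cccc1N`.

What would one guess from that alone? The forecaster reasoned that the amino group feeds its lone pair into the ring of the reactant and steadies it. It reasoned that this conjugation would be cut off once C8 becomes tetrahedral. The amino group should therefore help the starting point more than the transition state. The forecaster thought the amino group could do nothing for the negative centre at C2 or for the distant positive centre. It expected the hydrogen member to have the lower barrier, and it expected a gap smaller than the cost shared by both.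

To test this, energies are needed, and a convention for them: the level is ωB97M-V/def2-TZVP//B3LYP-D3(BJ)/def2-SVP in the gas phase and the energies are given in electronic energy, unless something else is named; a barrier is counted from the minimum at the reactant end of the path. On the direction, the forecast that the hydrogen member would have the lower barrier does not hold: the barrier for the hydrogen member, 73.6 kcal/mol, is higher than that for the amino member, 71.9 kcal/mol. At this level the barrier of the amino member lies 1.7 kcal/mol below that of the hydrogen member. On the size, the forecast of 3.0 kcal/mol for the gap by which the hydrogen member would lie below the other came out 4.7 kcal/mol too large.

Where does each step end? At this level the reaction energy between the minima at the two ends of the path at ωB97M-V/def2-TZVP for the hydrogen member, 63.7 kcal/mol, and that for the amino member, 64.6 kcal/mol, are about the same.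

What do the two transition states look like? One definition is needed: bond orders are Wiberg bond orders in the IAO basis, at B3LYP-D3(BJ)/def2-SVP. The calculation finds that the transition state is late in both members, and that the two members are about the same in the C8-H2 distance, the mean share of their change in bond order that the two forming and breaking bonds have made and the synchronicity, all at the transition state. The group stands on C8. What about the bond at the other end, C2-H2? Here the calculation gives a difference: C2-H2 at the transition state of the hydrogen member, 1.43 Å, is shorter than that bond at the transition state of the amino member, 1.48 Å. What comes with the lower barrier in this pair?

In this pair the lower barrier in electronic energy above the minimum at the reactant end of the path at ωB97M-V/def2-TZVP//B3LYP-D3(BJ)/def2-SVP in the gas phase goes with the longer C2-H2 distance at the transition state.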